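Two bonds have to be made in `[CH:9]#[N+:1][CH2-:7].C[C:8](C(F)F)=[CH2:6]>>C[C@:8]1(C(F)F)[CH:9]=[N:1][CH2:7][CH2:6]1`: C9-C8 and C7-C6. Nothing breaks as drawn. Let us read the left side slowly on the board. In the first molecule, C9 carries one hydrogen and is joined to N1, and N1 is joined to the methylene end C7. N1 bears the formal positive charge and C7 the formal negative one. In the second molecule, C8 bears a methyl group and a difluoromethyl group, and C6 is the methylene end. C8-C6 drops to a single bond, and C9-N1 drops from a triple to a double bond. The product `C[C@]1(C(F)F)C=NCC1` holds a five-membered ring. The step drawn here, read from left to right, is a 1,3-dipolar cycloaddition of a nitrile ylide to an alkene.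

We have one saddle point to talk about, and the questions are plain. How high is it? Counted from where? And how far does its height move when we keep the geometries and change the level?

Before any height goes on the board, we fix the convention: unless the sentence names something else, read every energy as electronic energy at ωB97M-V/def2-TZVP on geometries from B3LYP-D3(BJ)/def2-SVP in the gas phase and every barrier as measured from the separated molecules. On that footing the calculation gives a barrier of 6.8 kcal/mol in electronic energy above the separated molecules at ωB97M-V/def2-TZVP//B3LYP-D3(BJ)/def2-SVP in the gas phase.

Now we move the zero. The minimum at the reactant end of the path is the complex of the two partners, a starting point of its own. From there the same saddle point carries a barrier of 9.9 kcal/mol in electronic energy above the complex of the two partners at ωB97M-V/def2-TZVP//B3LYP-D3(BJ)/def2-SVP in the gas phase.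

We can also compare the two zeros at the level of the geometries. There, counted from the complex of the two partners the barrier in electronic energy at B3LYP-D3(BJ)/def2-SVP in the gas phase is 4.8 kcal/mol higher than counted from the separated molecules. One caution: in a basis of this size each partner borrows the other's basis functions once the two are close, which lowers the complex and the transition state by a few kcal/mol against the separated molecules (basis-set superposition).

Next we return to the separated molecules as our zero, leave the structures alone and change the level. Side by side, the barrier in electronic energy above the separated molecules in the gas phase, always with the saddle point and the minima on both sides as optimised at B3LYP-D3(BJ)/def2-SVP, comes to 4.0 kcal/mol at B3LYP-D3(BJ)/def2-SVP, 9.0 kcal/mol at B3LYP/6-31G(d), 3.0 kcal/mol at PBE0-D3(BJ)/def2-SVP, 6.9 kcal/mol at ωB97X-D/6-311+G(d,p) and 6.8 kcal/mol at ωB97M-V/def2-TZVP.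

Let us spell out two of those moves against the level of the geometries. For the one, from B3LYP-D3(BJ)/def2-SVP to B3LYP/6-31G(d)//B3LYP-D3(BJ)/def2-SVP the barrier, counted from the separated molecules, rises by 5.0 kcal/mol; both barriers are in electronic energy in the gas phase. For the other, from B3LYP-D3(BJ)/def2-SVP to ωB97X-D/6-311+G(d,p)//B3LYP-D3(BJ)/def2-SVP the barrier, counted from the separated molecules, rises by 2.9 kcal/mol; both barriers are in electronic energy in the gas phase.

That leaves the other end of the path, where the ring stands closed. We write down a reaction energy that comes to -65.4 kcal/mol in electronic energy between the minima at the two ends of the path at B3LYP-D3(BJ)/def2-SVP in the gas phase. We also write down a reaction energy that comes to -72.8 kcal/mol in electronic energy between the minima at the two ends of the path at ωB97M-V/def2-TZVP//B3LYP-D3(BJ)/def2-SVP in the gas phase.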